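Start with what sits on the reacting atoms, as drawn: `COCc1cccc([C:7]#[N+:8][S-:4])c1.C[CH:5]=[CH2:3]>>COCc1cccc([C:7]2=[N:8][S:4][C@H:5](C)[CH2:3]2)c1`. The step drawn here, read from left to right, is a 1,3-dipolar cycloaddition of a nitrile sulfide to an alkene.

What do you see on the left? That molecule holds a chain of three atoms, C7, N8 and S4. C7 is triply bonded to N8, N8 carries a formal plus charge, and S4, bonded to N8, carries a formal minus charge. S4 is the end of the chain and bears nothing else. And what is on C7? A benzene ring, joined to C7 by a single bond. That ring also bears a methoxymethyl group, with one ring carbon between its point of attachment and the carbon bonded to C7. This group is bonded to none of the labelled atoms.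

Now the second molecule, propene. Its double bond joins C3 and C5. C3 is the methylene end, with two hydrogens and no other group. C5 bears one hydrogen and the methyl group.

Which end bonds to which? C7-C3 forms, a new bond between the ring-bearing carbon and the methylene end. S4-C5 forms, a new bond between sulfur and the methyl-bearing carbon. Two bonds form and none breaks. And the multiple bonds? C7-N8 drops to a double bond, and C3-C5 drops to a single bond.

What is new in the product? A five-membered ring of C7, N8, S4, C5 and C3, neutral as drawn. C7 bears the benzene ring and its double bond to N8, C3 is a ring methylene, and C5 bears the methyl group and one hydrogen and is drawn as a stereocentre of one configuration.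

In this class two molecules meet at the saddle point; level, geometries and harmonic frequencies: B3LYP-D3(BJ)/def2-SVP, gas phase; both barriers count from the separated molecules. The energy that vibrations keep at absolute zero, the zero-point energy, differs between starting point and saddle point: that difference is added. A correction of +1.0 kcal/mol leads from 5.0 kcal/mol in electronic energy to 6.0 kcal/mol with zero-point energy. In the 491 reactions counted for this class the median correction is +1.0 kcal/mol, four in five from +0.7 kcal/mol to +1.3 kcal/mol. Among these reactions a correction of +1.0 kcal/mol brought the electronic barrier to the one with zero-point energy, within a margin of 0.3 kcal/mol, in at least four cases in five. Here: 5.0 kcal/mol plus 1.0 kcal/mol makes 6.0 kcal/mol, against 6.0 kcal/mol computed: 0.0 kcal/mol apart, inside the margin.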